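`N#C[C:2]#[N+:9][O-:5].O=C1C=C(Br)C(=O)[CH:8]=[CH:3]1`

Before any figure is quoted, which atoms take part? The reacting atoms form a ring of five: C2, N9 and O5 of `N#C[C:2]#[N+:9][O-:5]`, and C8 and C3 of `O=C1C=C(Br)C(=O)[CH:8]=[CH:3]1`. C2-C8 forms and O5-C3 forms, and the outcome is `N#C[C:2]1=[N:9][O:5][C@H:3]2C(=O)C=C(Br)C(=O)[C@@H:8]12`. In the drawn structures C8-C3 drops to a single bond and C2-N9 drops from a triple to a double bond. The bromine stands on the other carbon-carbon double bond of the six-membered ring, which keeps its place in the product.

How high is the saddle point, and against what is it counted? A convention has to be fixed before the question has one answer: barriers are counted from the separated molecules; unless something else is named they are given in electronic energy, in the gas phase, at ωB97M-V/def2-TZVP//B3LYP-D3(BJ)/def2-SVP. On these terms the calculation finds a barrier of 12.9 kcal/mol in electronic energy above the separated molecules at ωB97M-V/def2-TZVP//B3LYP-D3(BJ)/def2-SVP in the gas phase.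

What does the vibrational ground state do to this figure? As computed, going from electronic energy to electronic energy with zero-point energy at B3LYP-D3(BJ)/def2-SVP in the gas phase moves the barrier, counted from the separated molecules, by 0.0 kcal/mol, which counts as about the same. And thermal energy? Here going from electronic energy to enthalpy at B3LYP-D3(BJ)/def2-SVP in the gas phase moves the barrier, counted from the separated molecules, by 0.4 kcal/mol, which counts as about the same.

The next thing to know is the free energy. In the harmonic treatment the saddle point has a barrier of 24.0 kcal/mol in free energy (harmonic, 1 atm) above the separated molecules at ωB97M-V/def2-TZVP//B3LYP-D3(BJ)/def2-SVP in the gas phase. How are the softest vibrations handled? With the other treatment of them the result is a barrier of 24.9 kcal/mol in free energy (low modes after Grimme, 1 atm) above the separated molecules at ωB97M-V/def2-TZVP//B3LYP-D3(BJ)/def2-SVP in the gas phase.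

A free energy also depends on the concentration to which it refers. The standard state of a free energy for dissolved species is a concentration of one mole per litre for each of them, in place of the pressure of one atmosphere used for gases. Referred to that state, the optimised structures yield a barrier of 23.0 kcal/mol in free energy (low modes after Grimme, 1 M) above the separated molecules at ωB97M-V/def2-TZVP//B3LYP-D3(BJ)/def2-SVP in the gas phase.

One question is left: from where does the count start? The two molecules can meet in a complex ahead of the saddle point, and this complex is a zero of its own. From it the climb comes out as a barrier of 16.8 kcal/mol in electronic energy above the complex of the two partners at ωB97M-V/def2-TZVP//B3LYP-D3(BJ)/def2-SVP in the gas phase. In free energy the same start gives a barrier of 17.6 kcal/mol in free energy (low modes after Grimme, 1 atm) above the complex of the two partners at ωB97M-V/def2-TZVP//B3LYP-D3(BJ)/def2-SVP in the gas phase. How far apart do the two zeros lie at the level of the geometries? There, counted from the complex of the two partners the barrier in electronic energy at B3LYP-D3(BJ)/def2-SVP in the gas phase is 5.8 kcal/mol higher than counted from the separated molecules. One caution: in a basis of this size each partner borrows the other's basis functions once the two are close, which lowers the complex and the transition state by a few kcal/mol against the separated molecules (basis-set superposition).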